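The groups on and next to the reacting atoms can be read off the drawing: `C[N+:6](=[CH2:8])[N-:4]C(=O)C(F)(F)F.C/[CH:3]=[CH:2]\CC#N>>C[N:6]1[CH2:8][C@H:3](C)[C@H:2](CC#N)[N:4]1C(=O)C(F)(F)F`. As drawn, from left to right, this step is a 1,3-dipolar cycloaddition of an azomethine imine to an alkene. The azomethine imine carries a formal positive charge on N6 and a formal negative charge on N4, and these two nitrogens are bonded to each other. N6 bears a methyl group and is double-bonded to C8, a methylene end with two hydrogens. N4 bears an acyl group whose carbonyl carbon carries a trifluoromethyl group. In the alkene, C3 and C2 each hold one hydrogen; C3 also bears a methyl group, and C2 a methylene group that ends in the cyano group. These two substituents are drawn cis across the C3-C2 double bond. Two bonds form: C8-C3 joins the methylene end to the methyl-bearing alkene carbon, and N4-C2 joins the acylated nitrogen to the other alkene carbon. C8-N6 drops to a single bond, and C3-C2 drops to a single bond. The product contains a five-membered ring of N6, C8, C3, C2 and N4. Neither N6 nor N4 carries a formal charge in the product, and C3 and C2 are stereocentres with the configurations drawn. The transition state has the exo shape, with the methyl group on C3 as the reference group. Every structure stays as optimised in the gas phase; a solvent model changes the energy alone; barriers are told in electronic energy, at B3LYP-D3(BJ)/def2-SVP; barriers are heights above the separated molecules. This step has a barrier of 2.3 kcal/mol in the gas phase and one of 6.2 kcal/mol in a conductor-like polarizable continuum model of acetonitrile: a change of +3.9 kcal/mol. With 221 steps of this class counted, the median shift of the barrier is +3.0 kcal/mol; eight of ten lie between +1.4 kcal/mol and +5.1 kcal/mol; this step, itself counted, lies within that span. As for a further step of this class, the class's rule gives that step's barrier in the conductor-like model of acetonitrile as the one in the gas phase plus 3.0 kcal/mol, plus or minus 2.1 kcal/mol, the span's greatest distance from the median; the margin speaks of the shift alone and leaves open whether the continuum model is right; the margin of this class is larger than half of its median shift (2.1 kcal/mol against 3.0 kcal/mol): in eight of ten counted steps the barrier shifts the same way, by +1.4 kcal/mol at one end and +5.1 kcal/mol at the other. Worked through for this step, 2.3 kcal/mol plus 3.0 kcal/mol equals 5.3 kcal/mol; in the conductor-like model of acetonitrile the calculation finds 6.2 kcal/mol, a distance of 0.9 kcal/mol, inside the margin; had nothing been added, 3.9 kcal/mol would lie between the two. B3LYP-D3(BJ)/def2-SVP puts this step's gas-phase barrier too low: on the same geometries ωB97M-V/def2-TZVP gives 9.8 kcal/mol.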